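`C[C:7](C)=[S+:6][O-:4].Fc1c(F)c(F)c([C:2]#[CH:9])c(F)c1F`

Start with the drawings. The partner common to both reactions is `C[C:7](C)=[S+:6][O-:4]`: C7 carries two methyl groups and is doubly bonded to S6, and S6 carries O4. The other partner is a terminal alkyne with a hydrogen on C9 and an aryl ring on C2. C7-C9 and O4-C2 form, closing a ring of five atoms: C7, S6, O4, C2 and C9. The one change is the ring on C2, pentafluorophenyl in `[CH:9]#[C:2]c1c(F)c(F)c(F)c(F)c1F` and 4-(trifluoromethyl)phenyl in `[CH:9]#[C:2]c1ccc(C(F)(F)F)cc1`. This group sits directly on an atom that takes on a new bond to O4. In the pentafluorophenyl ring, fluorines stand on both carbons next to the one bonded to C2.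

The forecaster reasoned that the main interaction would run from the filled orbital of the dipole into the empty orbital of the alkyne. From the structures one would expect five ring fluorines to withdraw electrons more strongly than one para trifluoromethyl group, and that should put the empty orbital of the pentafluorophenyl alkyne lower. Repulsion between the lone pairs of O4 and the ortho fluorines should work against this, and the fluorinated ring should conjugate less well with C2. The forecaster concluded that these penalties would take back only part of the advantage, and that the pentafluorophenyl member would have the lower barrier by a definite gap.

Energies are given in electronic energy at ωB97M-V/def2-TZVP//B3LYP-D3(BJ)/def2-SVP in the gas phase, unless something else is named, and a barrier is counted from the separated molecules. The blind forecast that the pentafluorophenyl member would have the lower barrier holds: the barrier in electronic energy above the separated molecules at ωB97M-V/def2-TZVP//B3LYP-D3(BJ)/def2-SVP in the gas phase for the 4-(trifluoromethyl)phenyl member, 23.3 kcal/mol, is higher than that for the pentafluorophenyl member, 22.1 kcal/mol. On the size of the gap, the blind forecast of 1.5 kcal/mol for the gap by which the pentafluorophenyl member would lie below the other, both barriers taken in electronic energy above the separated molecules at ωB97M-V/def2-TZVP//B3LYP-D3(BJ)/def2-SVP in the gas phase, came out 0.3 kcal/mol too large, which counts as a hit. Going from the 4-(trifluoromethyl)phenyl ring to the pentafluorophenyl ring on C2, the barrier in electronic energy above the separated molecules at ωB97M-V/def2-TZVP//B3LYP-D3(BJ)/def2-SVP in the gas phase of the pentafluorophenyl member lies 1.2 kcal/mol below that of the 4-(trifluoromethyl)phenyl member.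

Now the transition states, for which by bond order is meant the Wiberg bond order in the IAO basis, by charge the IAO charge, at B3LYP-D3(BJ)/def2-SVP. The ring stands on C2, and the bonds to ask about are O4-C2 and then C7-C9. The two members are about the same in the C7-C9 distance, the O4-C2 distance, the charge on C7, the charge on O4 and the charge on C2, all at the transition state. Each member also has its own balance between the two new bonds: at the transition state of the pentafluorophenyl member, O4-C2 is less advanced than C7-C9, and at the transition state of the 4-(trifluoromethyl)phenyl member, C7-C9 is further along than O4-C2. On the position along the path, the transition state is early in both members. C9, the alkyne carbon that carries the hydrogen, is where the two members part: the charge on C9 at the transition state of the pentafluorophenyl member, -0.20 e, is more positive than that at the transition state of the 4-(trifluoromethyl)phenyl member, -0.23 e.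

The step ends in the ring products `CC1(C)C=C(c2c(F)c(F)c(F)c(F)c2F)OS1` and `CC1(C)C=C(c2ccc(C(F)(F)F)cc2)OS1`, and there the reaction energy in electronic energy between the separate, relaxed molecules of the two sides at ωB97M-V/def2-TZVP//B3LYP-D3(BJ)/def2-SVP in the gas phase for the 4-(trifluoromethyl)phenyl member, -48.8 kcal/mol, is lower than that for the pentafluorophenyl member, -47.2 kcal/mol. The method used for the geometries has its own pair of barriers: the barrier in electronic energy above the separated molecules at B3LYP-D3(BJ)/def2-SVP in the gas phase for the pentafluorophenyl member, 11.1 kcal/mol, is lower than that for the 4-(trifluoromethyl)phenyl member, 12.8 kcal/mol.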